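`C[n:3]1[n:8][n:5][c:2](-c2ccc(-c3ccccc3F)cc2)[n:7]1`

Look at the reacting atoms as drawn: in the ring, a methyl group sits on the nitrogen N3 and an aryl group sits on the carbon C2. That aryl group is a benzene ring with a second benzene ring at its para position, and the second ring has a fluorine on the carbon next to the link between the two rings. Here is the reaction with its labels: `C[n:3]1[n:8][n:5][c:2](-c2ccc(-c3ccccc3F)cc2)[n:7]1>>C[N-:3][N+:7]#[C:2]c1ccc(-c2ccccc2F)cc1.[N:8]#[N:5]`. The step drawn here, read from left to right, is a loss of dinitrogen from a 2,5-disubstituted tetrazole to a nitrile imine.

What does the ring look like? It has five atoms, four nitrogens and one carbon, and you walk round it as N3, N8, N5, C2, N7 and back to N3. So N3 has the ring neighbours N8 and N7, plus the methyl carbon. C2 has the ring neighbours N5 and N7, plus the aryl group. N5, N7 and N8 carry no substituent.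

Which bonds break? Two of them: C2-N5 and N3-N8. These two breaks take the neighbouring pair N8 and N5 out of the ring, and what leaves is dinitrogen, with N8-N5 drawn as a triple bond. What is new in the other product? The ring is gone, and you now have an open chain in which C2-N7 is drawn as a triple bond. N7 bears a formal positive charge, while N3 bears a formal negative charge and keeps its methyl group. C2 keeps its aryl group, and the fluorine-bearing end of that group takes no part in the change.

On geometries from B3LYP-D3(BJ)/def2-SVP throughout: electronic energies in the gas phase, with barriers from the reactant at its lowest located minimum. Between B3LYP/def2-SVP and B3LYP-D3(BJ)/def2-SVP this step's barrier moves by -0.1 kcal/mol: from 44.1 kcal/mol to 44.0 kcal/mol. Among the 125 steps of its class computed alike the median move is 0.0 kcal/mol; between -0.5 kcal/mol and +0.2 kcal/mol lie eight of ten: this step lies inside that span. The class's median move, 0.0 kcal/mol, is small: what counts on a next step of this class computed alike is the allowance: the barrier at B3LYP/def2-SVP with the median added came within 0.5 kcal/mol of the barrier at B3LYP-D3(BJ)/def2-SVP in eight of ten or more of these steps. This step's own sum, 44.1 kcal/mol, misses its barrier at B3LYP-D3(BJ)/def2-SVP by 0.1 kcal/mol: within the allowance.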